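`Fc1ccccc1[C:6]#[N+:1][S-:9].CS[CH:4]=[CH2:7]>>CS[C@H:4]1[S:9][N:1]=[C:6](c2ccccc2F)[CH2:7]1`

`FC(F)[C:6]#[N+:1][S-:9].CS[CH:4]=[CH2:7]>>CS[C@@H:4]1[S:9][N:1]=[C:6](C(F)F)[CH2:7]1`

Taken from left to right as drawn, the one reaction is a 1,3-dipolar cycloaddition of a nitrile sulfide to an alkene and so is the other.

Both reactions have the same alkene on the left-hand side and the same ring on the right-hand side. On the left of each stand two molecules: a nitrile sulfide, with the chain C6, N1, S9 carrying a formal plus charge on N1 and a formal minus charge on S9, and the vinyl sulfide, whose C4 bears the methylthio group and whose C7 is the methylene end. On the right of each stands one molecule with a five-membered ring. Reading round that ring gives C4, S9, N1, C6, C7, and the formal charges are gone. The right-hand side has two bonds that the left-hand side lacks: C6-C7 forms and S9-C4 forms. C7-C4 drops to a single bond, and C6-N1, a triple bond on the left, is a double bond on the right. The one group that is changed is the group on C6. In the 2-fluorophenyl member it is a benzene ring with fluorine on the carbon next to the point of attachment; in the difluoromethyl member it is one carbon bearing two fluorines and a hydrogen. On both sides of each reaction the group sits directly on C6, an atom whose bonds change, and the fluorines are further off.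

Two reaction energies within 1.0 kcal/mol of each other are too close to call; otherwise the more negative one is named as the lower; the reaction energies compared are electronic ones, for the gas phase; either member's reaction energy is a difference between the separate, relaxed molecules of the two sides: right-hand side less left-hand side; reactants and products keep the structures optimised at B3LYP-D3(BJ)/def2-SVP, at whichever level their energy is computed. The 2-fluorophenyl member has a reaction energy of -45.1 kcal/mol at B3LYP-D3(BJ)/def2-SVP, the difluoromethyl member one of -56.1 kcal/mol: the difluoromethyl member is lower in reaction energy by 11.0 kcal/mol. At ωB97M-V/def2-TZVP the reaction energy of the 2-fluorophenyl member is -52.2 kcal/mol and that of the difluoromethyl member -63.0 kcal/mol: the difluoromethyl member is lower in reaction energy by 10.8 kcal/mol. Subtracting the 2-fluorophenyl member's reaction energy from the difluoromethyl member's gives the energy of a formal exchange: the difluoromethyl member's reaction forwards, the 2-fluorophenyl member's backwards. Putting ωB97M-V/def2-TZVP in place of B3LYP-D3(BJ)/def2-SVP shifts the 2-fluorophenyl member's reaction energy by -7.1 kcal/mol and the difluoromethyl member's by -6.9 kcal/mol: the difference goes from -11.0 kcal/mol to -10.8 kcal/mol, a change of 0.2 kcal/mol. From 621 reactions of this class 1,131 pairs were formed and counted: this change of level shifts a reaction energy by 7.4 kcal/mol and the difference within a pair by 0.5 kcal/mol, median sizes; in eight pairs out of ten the difference changes by at most 1.1 kcal/mol; 879 pairs can be ranked at B3LYP-D3(BJ)/def2-SVP, and at ωB97M-V/def2-TZVP the ranking is unchanged in 798, reversed in none and lost, as too close, in 81; this pair is part of that count. Looking ahead to the next pair of this class, estimate the difference at ωB97M-V/def2-TZVP by the one at B3LYP-D3(BJ)/def2-SVP; eight times out of ten the two lie within 1.1 kcal/mol; of the 879 ranked pairs the ranking survives in 798; the 0.5 kcal/mol of a difference compares with 7.4 kcal/mol for a reaction energy on its own: at least double; the counts compare one setting with the other and give no verdict on either level. The rule, applied to this pair, misses by 0.2 kcal/mol, within the 1.1 kcal/mol allowed; the difluoromethyl member stays the lower member, at B3LYP-D3(BJ)/def2-SVP and at ωB97M-V/def2-TZVP.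

How often such an estimate holds was counted on some computed cases of the class; for further cases it may hold less often.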